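`CC(C)C[C@:2]1(C(F)(F)F)[CH2:8][C:5](=O)[O:3]1`

Two bonds have to break, C8-C2 and O3-C5, and two have to become double bonds, C8-C5 and C2-O3, in the reaction as drawn: `CC(C)C[C@:2]1(C(F)(F)F)[CH2:8][C:5](=O)[O:3]1>>CC(C)C[C:2](C(F)(F)F)=[O:3].O=[C:5]=[CH2:8]`. As drawn, from left to right, this step is a [2+2] cycloreversion of a beta-lactone to a ketene and a carbonyl compound.

The reactant, `CC(C)C[C@:2]1(C(F)(F)F)[CH2:8][C:5](=O)[O:3]1`, holds one four-membered ring. Its members, taken round the ring, are C2, C8, C5 and O3. C2 is the one stereocentre drawn: it carries O3, C8, a trifluoromethyl group and an isobutyl group, and it has no hydrogen. C8 is a methylene carbon with two hydrogens, bonded to C2 and C5. C5 is the carbonyl carbon of the ester group within the ring: it bears a doubly bonded oxygen, which has no label, and its single bonds go to C8 and O3. O3 is the ring oxygen, held by single bonds to C2 and C5. The trifluoromethyl group and the isobutyl group have no bond among those that change, and both stay on C2.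

The two bonds that break, C8-C2 and O3-C5, are the two ring bonds that share no atom. The other two ring bonds stay: C8-C5 rises to a double bond, and C2-O3 rises to a double bond. The drawn structures name the atoms involved and give no sequence for these changes. One molecule gives two, and neither holds a ring. In the ketone `CC(C)C[C:2](C(F)(F)F)=[O:3]`, the new double bond is C2-O3, and C2 now bears the oxygen, the trifluoromethyl group and the isobutyl group, with no stereocentre drawn. In the ketene `O=[C:5]=[CH2:8]`, the new double bond is C8-C5, and C5 now bears two double bonds, one to C8 and one to its unlabelled oxygen.

B3LYP-D3(BJ)/def2-SVP for energies, geometries and harmonic frequencies alike, an ideal gas at 298.15 K and 1 atm; in this class one molecule passes through the saddle point, and barriers count from the reactant at its lowest located minimum. From electronic to Gibbs free energy a barrier adds three changes: zero-point energy, thermal enthalpy, and entropy times minus the temperature. This reaction's barrier: 54.0 kcal/mol in electronic energy, 50.3 kcal/mol in free energy; the correction is -3.7 kcal/mol. One molecule keeps its translation and nearly all its rotation: the entropy term alone comes to -0.8 kcal/mol. 166 reactions of the class are counted: their median correction is -3.4 kcal/mol, and four of five run from -4.2 kcal/mol to -2.7 kcal/mol; here it lies inside that range. Taking 3.4 kcal/mol off the electronic barrier of each of these reactions gave the one in free energy to within 0.8 kcal/mol in at least four cases in five: the margin to keep. For this reaction the median correction gives 50.6 kcal/mol, the computed barrier 50.3 kcal/mol: a gap of 0.3 kcal/mol, inside the margin.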